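In `CCCc1ccc[c:9]([O:6][C:2](C)=[S:4])c1>>CCCc1ccc[c:9]([S:4][C:2](C)=[O:6])c1` the bonds to be made and broken are C9-S4, which forms, and C9-O6, which breaks. The step drawn here, read from left to right, is a 1,3 shift of an aryl group from oxygen to sulfur in O-aryl thiono compounds. Reactant and product are isomers, with one molecule on each side of the step. The reactant is an O-aryl thionoacetate. Its aryl carbon C9, a member of a six-membered benzene ring, carries O6, and O6 is singly bonded to the thiocarbonyl carbon C2. Besides O6, C2 bears a methyl group and a double bond to S4, a terminal atom with no other bond. On the ring a propyl group stands meta to O6, with one ring carbon between its point of attachment and C9. Both ring neighbours of C9 bear hydrogen. All atoms are drawn without formal charge. In the same step, C2-S4 drops to a single bond and O6-C2 rises to a double bond. The product is an S-aryl thioacetate: C9 now bears S4, which links the ring to C2, and C2 bears the methyl group and O6 as its carbonyl oxygen. Harmonic frequencies, geometries and energies all come from B3LYP-D3(BJ)/def2-SVP; an ideal gas, 1 atm, 298.15 K; both barriers are heights above the reactant at its lowest located minimum; throughout this class one molecule passes through the saddle point. The Gibbs free energy of activation is the electronic barrier plus the changes in zero-point energy and thermal enthalpy, plus the entropy term, which is minus the temperature times the change in entropy. A correction of -2.7 kcal/mol leads from this step's barrier of 42.4 kcal/mol in electronic energy to 39.7 kcal/mol in free energy. A lone molecule gives up neither its translation nor much of its rotation on the way up, so the entropy term stays small: -0.9 kcal/mol. -1.1 kcal/mol is the median correction over 253 of the class's steps, and -1.8 kcal/mol to -0.4 kcal/mol holds four in five of them; the step told here lies under that range. On a further step of the class take 1.1 kcal/mol off the electronic barrier and keep a margin of 0.7 kcal/mol: that held in at least four of five counted steps. What the median correction gives here, 41.3 kcal/mol, misses the computed 39.7 kcal/mol by 1.6 kcal/mol: outside the margin.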